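Note to self, one step to keep straight: `CC(=O)[CH:9]=[N+:1]=[N-:7].COC(=O)O[CH:3]=[C:6](C)C>>COC(=O)O[C@@H:3]1[N:7]=[N:1][C@H:9](C(C)=O)[C:6]1(C)C`.

The first thing the forecaster judged from these structures was that the step should be strongly exothermic. Its transition state should then lie well before the product geometry.

As drawn, from left to right, this step is a 1,3-dipolar cycloaddition of a diazo compound to an alkene.

Partner A is `CC(=O)[CH:9]=[N+:1]=[N-:7]`, which bears N1, N7 and C9, and partner B is `COC(=O)O[CH:3]=[C:6](C)C`, which bears C3 and C6.

Reading the drawing: C9 is the diazo carbon and carries the acetyl group, N7 is the terminal nitrogen, and N1 is the central nitrogen. C3 carries the carbonate oxygen and C6 carries two methyl groups. C9-C6 and N7-C3 form, C6-C3 drops to a single bond, C9-N1 drops to a single bond, and a five-membered ring closes from C3, N7, N1, C9 and C6.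

The forecaster expected C9-C6 to be the reluctant contact at the end carrying two methyl groups, and so to stay stretched at the transition state. It reasoned that N7-C3 should be long as well, since nitrogen-carbon bonds should stretch further than carbon-carbon ones at such a point. The forecaster pictured both contacts as long, with N7-C3 slightly the longer. The two methyl groups on C6 and the lost conjugation of partner B were expected to raise the barrier. The forecaster argued that the acetyl group drawing density from partner A and the carbonate oxygen giving density to partner B should hold the barrier down all the same. The forecaster concluded that long forming bonds and little distortion of the reactants should mean an early transition state.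

Now the structure itself. The optimised saddle point comes with a single imaginary frequency of 490i cm-1. The reacting atoms form a ring of five atoms there, and the carbonyl group on C9 is s-trans. The path runs in one stage. C9-C6 makes up 59% of the stretching of the two forming bonds in the imaginary mode, and N7-C3 makes up 41% of the stretching of the two forming bonds in the imaginary mode.

For scale, the path closes with C9-C6 at 1.56 Å at the product end of the path. Against that stands C9-C6 at 2.24 Å at the transition state. The forecast of 2.30 Å for C9-C6 is 0.06 Å longer than the calculated value and counts as a hit.

The carbon-nitrogen bond finishes with N7-C3 at 1.49 Å at the product end of the path, and the saddle point has N7-C3 at 2.16 Å at the transition state. The forecast of 2.45 Å for N7-C3 is 0.29 Å longer than the calculated value. The guess that N7-C3 would be the longer of the two contacts does not hold.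

One convention to write down for what comes next: bond orders are Wiberg bond orders in the IAO basis, at B3LYP-D3(BJ)/def2-SVP. How far have the two contacts come at the saddle point? The bond order of C9-C6 at the transition state, 0.35, and that of N7-C3, 0.36, are about the same. The bonds that stood in the partners show C9-N1 with a bond order of 1.21 at the transition state, C6-C3 with a bond order of 1.43 and N1-N7 with a bond order of 2.24. C9-C6 has made 37% of its change in bond order, and N7-C3 has made 38% of its change in bond order. On average the two forming bonds stand at 38% of their change in bond order. At the transition state, N7-C3 and C9-C6 are about equally far along, and the calculation adds a synchronicity of 0.99 at the transition state. As for where the saddle point lies on the path, the blind forecast that the transition state would be early holds: this is an early transition state.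

Energies now, with the convention first: unless something else is named, an energy here is an electronic energy at ωB97X-D/def2-TZVP on geometries from B3LYP-D3(BJ)/def2-SVP in the gas phase and a barrier is counted from the separated molecules. Start with the frontier orbitals of the two molecules. Partner A has the HOMO of partner A at -6.9 eV at B3LYP-D3(BJ)/def2-SVP and the LUMO of partner A at -2.2 eV at B3LYP-D3(BJ)/def2-SVP. Partner B has the HOMO of partner B at -6.4 eV at B3LYP-D3(BJ)/def2-SVP and the LUMO of partner B at 0.2 eV at B3LYP-D3(BJ)/def2-SVP. The gap from the HOMO of partner A to the LUMO of partner B at B3LYP-D3(BJ)/def2-SVP, 7.1 eV, is larger than the gap from the HOMO of partner B to the LUMO of partner A at B3LYP-D3(BJ)/def2-SVP, 4.2 eV.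

Then the price of reaching the saddle-point shape. The electronic distortion energy of partner B at B3LYP-D3(BJ)/def2-SVP in the gas phase, 13.7 kcal/mol, is smaller than that of partner A, 26.4 kcal/mol. The 26.4 kcal/mol of electronic energy to distort partner A, the 13.7 kcal/mol of electronic energy to distort partner B and the electronic interaction energy of -22.4 kcal/mol between them add up to the barrier of 17.7 kcal/mol in electronic energy above the separated molecules at B3LYP-D3(BJ)/def2-SVP in the gas phase.

The number to file away is a barrier that comes to 25.4 kcal/mol in electronic energy above the separated molecules at ωB97X-D/def2-TZVP//B3LYP-D3(BJ)/def2-SVP in the gas phase. The blind forecast of 16.0 kcal/mol for the barrier in electronic energy above the separated molecules at ωB97X-D/def2-TZVP//B3LYP-D3(BJ)/def2-SVP in the gas phase lies 9.4 kcal/mol under the calculated value.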